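Notes on the carbene addition to the alkyne. Bonds to make and break in `[Cl:4][C:6][Cl:5].CC(C)(C)C[C:1]#[CH:8]>>CC(C)(C)C[C:1]1=[CH:8][C@@:6]1([Cl:4])[Cl:5]`: C6-C8 and C6-C1 form, C8-C1 goes from triple to double, and nothing breaks outright.

Start with the two partners as drawn. `[Cl:4][C:6][Cl:5]` is dichlorocarbene: C6 carries Cl4 and Cl5 and nothing else, so it has two bonds and is the atom that has to pick up new ones. `[CH:8]#[C:1]CC(C)(C)C` is a terminal alkyne. C8 is the end carbon with its one hydrogen; C1 is the inner carbon and carries a methylene, and the methylene carries a tert-butyl group.

Now the product, `CC(C)(C)C[C:1]1=[CH:8][C:6]1([Cl:4])[Cl:5]`. C6 is bonded to four atoms there: C1, C8, Cl4 and Cl5. C1, C8 and C6 make a three-membered ring, a cyclopropene, and C8-C1 is the double bond of that ring. Both chlorines stay on C6, so that carbon is the saturated corner of the ring. The hydrogen stays on C8 and the methylene stays on C1, so no hydrogen shifts and no atom leaves: every atom of both partners is in the product.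

Bond count at each reacting carbon. C6 goes from two bonds to four. C1 starts with a triple bond and one single bond and ends with a double bond and two single bonds, the new one being C6-C1. C8 goes through the same count with its hydrogen in place of the methylene, the new bond being C6-C8. The two new bonds meet at C6, which bridges C1 and C8, and those two carbons stay bonded to each other. The arrow runs straight from the two partners to the ring, with no intermediate drawn. How high is the barrier to this ring closure?

No structure was relaxed in a solvent: each number there rests on single points at the gas-phase geometries and is set against the gas phase; energies are electronic, at B3LYP-D3(BJ)/def2-SVP, the barrier counted from the complex of the two partners; 0.5 kcal/mol or less counts as about the same. For C6 adding across C8-C1 the calculation finds a barrier of 4.0 kcal/mol in the gas phase. In acetonitrile the conductor-like model lowers the barrier by 0.2 kcal/mol and SMD lowers it by 0.7 kcal/mol: the first counts as about the same as in the gas phase. In toluene the conductor-like model lowers the barrier by 0.1 kcal/mol and SMD lowers it by 0.6 kcal/mol: the first counts as about the same as in the gas phase. In the conductor-like model the barrier comes out about the same in acetonitrile and in toluene: 0.1 kcal/mol apart. By charge is meant the IAO charge. The labelled atoms are C1 and C8 of the alkyne, C6 of the carbene and its two chlorines Cl4 and Cl5, and at them C6-C8 and C6-C1 form while C8-C1 goes from triple to double. The labelled atoms bear 0.16 e less charge, whatever its sign, at the transition state than at the reactant end of the path. Take 100 steps computed alike whose labelled atoms bear over 0.10 e less charge, signs aside, at the transition state: acetonitrile in the conductor-like model lowers the barrier in 31 of them, leaves it about the same in 37 and raises it in 32; this step is among the 37 with about the same barrier; in SMD acetonitrile lowers this step's barrier.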